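In `C[C:7]([O:2][C@@H:1](C#N)[CH:3]=[CH2:5])=[CH2:9]>>C[C:7](=[O:2])[CH2:9][CH2:5]/[CH:3]=[CH:1]/C#N`, with C9-C5 to be made and O2-C1 to be broken, which bonds change, and what do two kinds of calculation on one set of geometries give for the barrier of this step?

As drawn, from left to right, this step is a Claisen-type [3,3]-sigmatropic rearrangement of an allyl vinyl or allyl aryl ether, sulfide or amine.

C9-C5 is the new carbon-carbon bond, and O2-C1 is the carbon-oxygen bond that is lost. C9 and C5 are the two methylene ends of the chain C9, C7, O2, C1, C3, C5. The reactant is one open-chain ether with O2 as its link. On one side, O2 is bonded to C7, which bears a methyl group and a double bond to C9. On the other side, O2 is bonded to C1, a stereocentre bearing one hydrogen, the cyano group and the vinyl group made of C3 and C5. In the same step, C9-C7 drops to a single bond and C3-C5 drops to a single bond, while C7-O2 rises to a double bond and C1-C3 rises to a double bond. At the saddle point, the reacting atoms C9, C7, O2, C1, C3 and C5 form a ring of six atoms, in a chair. The methyl group on C7 and the cyano group on C1 stand outside that ring. The product is an open-chain isomer of the reactant with a methyl ketone at one end, its carbonyl group made of C7 and O2. C9 and C5 are now neighbouring methylene groups, and C1 bears the cyano group on a double bond drawn trans. The stereocentre of the reactant is gone.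

Electronic energies in the gas phase, barriers from the reactant at its lowest located minimum; both levels on geometries from B3LYP-D3(BJ)/def2-SVP.

This step's barrier reads 30.5 kcal/mol at M06-2X/def2-TZVP and 29.8 kcal/mol at ωB97M-V/def2-TZVP, a move by -0.7 kcal/mol.

In its class, 2,091 steps computed alike, the same change comes to -1.1 kcal/mol in the median and to between -1.6 kcal/mol and -0.2 kcal/mol in eight of ten: this step lies inside that span.

Add the class's median to a barrier at M06-2X/def2-TZVP: in eight of ten or more of these steps the sum lay within 0.9 kcal/mol of the barrier at ωB97M-V/def2-TZVP; on a next step of the class allow for as much.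

Tried on this step: 29.4 kcal/mol expected, 29.8 kcal/mol found at ωB97M-V/def2-TZVP: off by 0.4 kcal/mol, inside the allowance.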